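`C[C:8](=O)[O:4]/[CH:2]=[CH:5]\[CH:7]=[N:9]\C1CCCC1>>C[C:8](=O)[N:9](C1CCCC1)/[CH:7]=[CH:5]\[CH:2]=[O:4]`

`C[C:8](=O)[O:4]/[CH:2]=[CH:5]\[CH:7]=[N:9]\c1cccc(Cl)c1>>C[C:8](=O)[N:9](c1cccc(Cl)c1)/[CH:7]=[CH:5]\[CH:2]=[O:4]`

One class holds both reactions shown: taken from left to right as drawn, either one is a 1,5-shift of an acyl group from oxygen to nitrogen.

Both reactions are built on the same chain of five atoms, O4, C2, C5, C7 and N9, and both carry the same acetyl group, whose carbonyl carbon is C8. On the left-hand side of each reaction stands one molecule with an enol ester at the O4 end of the chain and an imine at the N9 end. On the right-hand side stands one molecule with an aldehyde at the O4 end and an amide at the N9 end. Any synthetic chemist comparing the two sides reads the same bond changes in the cyclopentyl member and the 3-chlorophenyl member. N9-C8 forms and O4-C8 breaks. C2-O4 rises to a double bond and C7-C5 rises to a double bond. N9-C7 drops to a single bond and C5-C2 drops to a single bond.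

The one group that is changed is the group on N9: a cyclopentyl ring in the cyclopentyl member, a 3-chlorophenyl ring in the 3-chlorophenyl member. On both sides of each reaction this group stands directly on N9, an atom whose bonds change. The cyclopentyl ring is attached through a saturated ring carbon, the 3-chlorophenyl ring through a benzene ring carbon. The chlorine stands further off, on the ring carbon two bonds from the carbon attached to N9.

The structures of reactants and products were optimised once, in the gas phase, and both media use them; only the medium changes; the reaction energies stay electronic and at B3LYP-D3(BJ)/def2-SVP; reaction energies are ranked with their signs, the more negative being the lower, and not ranked at 1.0 kcal/mol or less apart; both reaction energies are defined alike: the difference between the reactant and the product, each at its lowest located minimum, with the left-hand side subtracted.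

The cyclopentyl member's reaction energy in the gas phase amounts to -4.8 kcal/mol, the 3-chlorophenyl member's to -1.5 kcal/mol; the difference comes to 3.3 kcal/mol, and the lower value belongs to the cyclopentyl member.

The cyclopentyl member has a reaction energy of -7.4 kcal/mol in a conductor-like polarizable continuum model of acetonitrile, the 3-chlorophenyl member one of -5.6 kcal/mol; the cyclopentyl member's reaction energy is the lower of the two, by 1.8 kcal/mol.

The 3-chlorophenyl member's reaction energy less the cyclopentyl member's equals the energy of an exchange on paper, in which the 3-chlorophenyl member's reaction runs forwards and the cyclopentyl member's backwards.

From the gas phase to the conductor-like model of acetonitrile, -2.6 kcal/mol is the shift of the cyclopentyl member's reaction energy and -4.1 kcal/mol that of the 3-chlorophenyl member's; the difference reads +3.3 kcal/mol in the gas phase and +1.8 kcal/mol in the conductor-like model of acetonitrile and so changes by 1.5 kcal/mol.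

For this class the count runs over 168 pairs, which draw on 147 reactions: this change of medium shifts a reaction energy by 2.0 kcal/mol and the difference within a pair by 1.1 kcal/mol, median sizes; in eight pairs out of ten the difference changes by at most 2.2 kcal/mol; a lower member is named in the gas phase in 107 pairs; in the conductor-like model of acetonitrile that member stays lower in 82, gives way in 2, and the call is too close in 23; this pair is part of that count.

In the case of one more pair from this class, take the difference as it stands in the gas phase and use that value in the conductor-like model of acetonitrile: eight pairs out of ten stay within 2.2 kcal/mol; of the 107 ranked pairs the ranking survives in 82; for a single reaction energy the median shift is 2.0 kcal/mol, above the difference's 1.1 kcal/mol yet under two times that; the 2.2 kcal/mol reflects how the differences scatter, not how accurate the continuum model is.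

Carried over unchanged, this pair's difference would be off by 1.5 kcal/mol, within the 2.2 kcal/mol allowed; in the gas phase as in the conductor-like model of acetonitrile, the lower reaction energy belongs to the cyclopentyl member.

How often such an estimate holds was counted on some computed cases of the class; for further cases it may hold less often.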